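Can you take me through this step from its structures, and tell me what its barrier is worth at two levels of theory?

Gladly; start with the drawing, `CC(C)(C)[C:2]#[N+:9][N-:3][CH:5]=[CH2:6]>>CC(C)(C)[C:2]1=[N:9][N:3]=[CH:5][CH2:6]1`. As drawn, from left to right, this step is a 1,5-electrocyclisation of an N-vinyl nitrile imine.

Read the chain from the left. A tert-butyl group sits on C2, and C2 carries no hydrogen. C2 is triply bonded to N9, which bears the formal positive charge. N9 is singly bonded to N3, which bears the formal negative charge. N3 holds the vinyl group: C5 is its inner carbon and bears one hydrogen, and C6 is its methylene end and bears two. The reactant is thus an open chain of five atoms, C2, N9, N3, C5 and C6, with the tert-butyl group at one end and only hydrogens at the other.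

Now look at those two ends. C2 and C6 are unbonded in the reactant. C2-C6 is the new bond, and it closes the chain into a ring. Three drawn bonds change their order in the same step. C2-N9 goes from a triple to a double bond. C5-C6 drops to a single bond. N3-C5 rises to a double bond.

The drawn product, `CC(C)(C)[C:2]1=[N:9][N:3]=[CH:5][CH2:6]1`, is a neutral five-membered ring with both formal charges gone. In it, C2 keeps the tert-butyl group, C6 is a methylene group between C2 and C5, and C5 keeps its one hydrogen.

On geometries from B3LYP-D3(BJ)/def2-SVP throughout: electronic energies in the gas phase, with barriers from the reactant at its lowest located minimum. This step's barrier is 17.3 kcal/mol at B3LYP-D3(BJ)/def2-SVP and 16.4 kcal/mol at B3LYP-D3(BJ)/def2-TZVP: it moves by -0.9 kcal/mol. Of its class 52 steps are computed alike: for them that move has a median of -1.1 kcal/mol, and eight of ten lie between -1.4 kcal/mol and -0.9 kcal/mol: this step lies at the upper edge of that span. For a next step of this class computed alike: add the class's median to the barrier at B3LYP-D3(BJ)/def2-SVP and allow for 0.3 kcal/mol: in eight of ten or more of these steps the sum lay that near the barrier at B3LYP-D3(BJ)/def2-TZVP. This step's own sum, 16.2 kcal/mol, misses its barrier at B3LYP-D3(BJ)/def2-TZVP by 0.2 kcal/mol: within the allowance; with nothing added the two barriers lie 0.9 kcal/mol apart; this step is itself among the 52 steps counted.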